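`[Pd+:2](<-[OH:1][B-:4]1(OCCO1)[c:6]1ccc(F)cc1)([c:5]1nnc(cc1Oc1c(cc(cc1C)C)C)Nc1ccc(C#N)cc1)<-[P:3](c1ccccc1)(C)C`

Three groups sit next to the metal: Pd2 holds the ring carbon C5 of a pyridazine, the phosphorus P3, and the oxygen O1 of a hydroxy group, and this oxygen also holds the boron B4. The step reads `[Pd+:2](<-[OH:1][B-:4]1(OCCO1)[c:6]1ccc(F)cc1)([c:5]1nnc(cc1Oc1c(cc(cc1C)C)C)Nc1ccc(C#N)cc1)<-[P:3](c1ccccc1)(C)C>>[Pd:2]([c:6]1ccc(F)cc1)(<-[OH:1][B:4]1OCCO1)(<-[P:3](c1ccccc1)(C)C)[c:5]1nnc(Nc2ccc(C#N)cc2)cc1Oc1c(cc(cc1C)C)C`. P3 belongs to dimethylphenylphosphine. The pyridazine ring has a ring nitrogen on one side of C5 and, on the other side, a carbon bearing a trimethylphenoxy group; a cyanophenylamino group sits on the far side of the ring. B4 belongs to a ring built from an ethylenedioxy unit, and it also holds C6, a carbon of a fluorophenyl ring. That fluorophenyl ring is the group that moves. The step is the transmetalation of an aryl boronate to palladium. In the drawing, Pd2 starts with a formal positive charge and B4 with a formal negative one, and both are neutral at the end, where B4 has only oxygen neighbours. Both energies and geometries rest on a neural network potential, OrbMol v2.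

Does C6 already touch the metal at the start? The drawing leaves it out, but C6 bridges B4 and Pd2 from the start. How does that contact tighten along the path? Pd2-C6 reads 2.16 Å at the saddle point, against 2.33 Å in the first minimum and 2.05 Å in the second minimum. How far does the bond from C6 to boron stretch on the way up? In the first minimum C6-B4 is 1.64 Å, at the saddle point 1.94 Å. What happens to the link from boron to the hydroxy oxygen? B4-O1 moves from 1.56 Å through 1.47 Å at the saddle to 1.39 Å. Do the other bonds at the metal hold their lengths? Pd2-C5 reads 1.98 Å at the transition state, against 1.98 Å in the first minimum and 1.97 Å in the second minimum. Pd2-O1 runs from 2.12 Å in the first minimum to 2.13 Å in the transition state. In the first minimum Pd2-P3 is 2.22 Å, at the saddle point 2.27 Å, in the second minimum 2.34 Å. Which groups face each other across the metal? At the saddle point C6 stands opposite P3, and O1 opposite C5. The angle P3-Pd2-C6 is 177° at the saddle and 176° in the second minimum. At the end of the path, the bond Pd2-C6 is completed, and C6-B4 is lost.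

The potential mimics ωB97M-V in def2-TZVPD. The energies belong to the same three points. Energies are gas-phase electronic energy, counted from the starting minimum. The profile opens with a climb of 11.5 kcal/mol to the saddle point. The path started from one starting conformer. Counted from the start, the final form is 3.6 kcal/mol lower. The profile also gives 15.1 kcal/mol for the reverse step. No further arrangement of the groups round palladium was computed.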